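`C[O:8][C:1](=O)[CH:5](O)[OH:6]`

Two neighbouring carbons carry the reacting groups. C1 is the carbonyl carbon of a methyl ester: it holds the carbonyl oxygen and O8, and O8 bears the methyl group. C5, joined to C1, holds one hydrogen and two hydroxyl groups, and O6 is the oxygen of one of these. Drawn out, the step reads `C[O:8][C:1](=O)[CH:5](O)[OH:6]>>C[O:8][C@@H:5](O)[C:1](=O)[OH:6]`. The bonds that change in this step: two carbon-oxygen bonds form and two carbon-oxygen bonds break; the members of its class, steps that start from one molecule, drawn from two public data sets and recomputed here, share this pattern. Membership goes by the changing bonds and by which of them share an atom, not by what else the molecule bears; the largest member has 9 non-hydrogen atoms.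

The reactant as drawn has no stereocentre, because the two hydroxyl groups on C5 are the same group twice. The methoxy oxygen O8 starts on C1 and ends on C5: C1-O8 breaks and C5-O8 forms. The hydroxyl oxygen O6 goes the opposite way: C5-O6 breaks and C1-O6 forms. At the saddle point the reacting atoms C1, O8, C5 and O6 form a ring of four atoms. What is new in the product is a carboxylic acid group on C1, with O6 as its hydroxyl oxygen, and a methoxy group on C5 beside a hydroxyl group and a hydrogen, which gives C5 four different groups and makes it a stereocentre, drawn as one mirror form.

Measured from the minimum at the reactant end of the path, the two barriers share one level, B3LYP-D3(BJ)/def2-SVP in the gas phase, which also gave geometries and harmonic frequencies; in this class one molecule passes through the saddle point. Vibrations keep half a quantum each even at absolute zero: the zero-point energy; its change on the way to the saddle point goes into the barrier. This step's barrier is 72.8 kcal/mol in electronic energy and 70.5 kcal/mol with zero-point energy: a correction of -2.3 kcal/mol. 127 steps counted for the class: a median correction of -3.4 kcal/mol, four in five between -4.2 kcal/mol and -2.8 kcal/mol; this step's correction lies over that range. Taking 3.4 kcal/mol off the electronic barrier of each of these steps gave the one with zero-point energy to within 0.8 kcal/mol in at least four cases in five: the margin to keep. 72.8 kcal/mol less 3.4 kcal/mol leaves 69.4 kcal/mol; computed: 70.5 kcal/mol; the gap, 1.1 kcal/mol, lies outside the margin.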